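Note to self on this ring closure. Reactant end of the path, every bond still as drawn on the left: `C[N+:8]([C-:3](c1ccc(C(F)(F)F)cc1)[CH:2]=[CH2:7])=[CH2:5]>>C[N:8]1[C:3](c2ccc(C(F)(F)F)cc2)=[CH:2][CH2:7][CH2:5]1`. The step drawn here, read from left to right, is a 1,5-electrocyclisation of a C-vinyl azomethine ylide.

Read the left side atom by atom. N8 carries a formal plus charge and has three neighbours: a methyl group, the methylene end C5 through a double bond, and C3 through a single bond. C3 carries the formal minus charge. Its other two partners are C2 and an aryl ring with a trifluoromethyl group on it. C2 is doubly bonded to C7, the second methylene end. So the chain C5, N8, C3, C2, C7 has a methylene carbon at each terminus.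

The right side holds a five-membered ring with one nitrogen in it and no formal charges. Going round it, the atoms run N8, C3, C2, C7, C5 and back to N8. The aryl ring stays on C3 and the methyl group stays on N8.

Now the bookkeeping. C5-C7 is the one new bond, and it closes the ring. Nothing breaks. As drawn, C3-C2 rises to a double bond, C2-C7 drops to a single bond and N8-C5 drops to a single bond.

Conventions for the numbers: what follows is electronic energy at B3LYP-D3(BJ)/def2-SVP in the gas phase wherever nothing else is named, with each barrier counted from the minimum at the reactant end of the path. Also, the charges are IAO charges and the bond orders are of Wiberg's kind, in the IAO basis.

How far apart do C5 and C7 stand at the opening of the stretch in which the bonds change, and at what energy? At 2% of the stretch of the path in which the bonds change the electronic energy at B3LYP-D3(BJ)/def2-SVP in the gas phase is 4.6 kcal/mol above the minimum at the reactant end of the path, with C5-C7 at 2.73 Å (bond order 0.19).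

Where does the transition state lie? The transition state comes at 31% of the stretch of the path in which the bonds change.

How far has the bond change come at that saddle point? Judged by how far the bond change has come at the transition state, 31% (under 40% early, over 60% late), the transition state is early; the per cent of the stretch says where it lies on the way, which is another measure.

And how high is the saddle point? The calculation gives an 8.4 kcal/mol barrier in electronic energy above the minimum at the reactant end of the path at B3LYP-D3(BJ)/def2-SVP in the gas phase. Beside it stands a 7.2 kcal/mol barrier in electronic energy above the minimum at the reactant end of the path at ωB97M-V/def2-TZVP//B3LYP-D3(BJ)/def2-SVP in the gas phase.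

Back to the new bond: at what point of the stretch is C5-C7 at the midway mark of its change? C5-C7 reaches half of its change at 45% of the stretch of the path in which the bonds change. Along the path the bonds change in one stage.

What length and bond order does C5-C7 have beyond that mark, and at what energy? At 49% of the stretch of the path in which the bonds change the electronic energy at B3LYP-D3(BJ)/def2-SVP in the gas phase is 5.3 kcal/mol above the minimum at the reactant end of the path, with C5-C7 at 2.26 Å (bond order 0.62).

The point at 49% of that stretch is not the path's end: its energy stands 45.7 kcal/mol above the minimum at the product end of the path. For the step as drawn, the calculation finds a reaction energy of -40.4 kcal/mol in electronic energy between the minima at the two ends of the path at B3LYP-D3(BJ)/def2-SVP in the gas phase.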